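Notes on `CC[C:4](CC)=[N+:9]([O-])[O-].C1CC1[CH:8]=[O:7]>>CC[C:4](CC)([N+:9](=O)[O-])[C@@H:8](C1CC1)[O-:7]`. C4-C8 is the new bond that has to be made. As drawn, no bond breaks outright, but C4-N9 drops to a single bond, one N9-O bond rises to a double bond and C8-O7 drops to a single bond, so the negative charge ends up on O7. C4 carries two ethyl groups and N9, and gains C8 as a further neighbour. The aldehyde carries a three-membered carbon ring.

The step drawn here, read from left to right, is an addition of a nitronate to an aldehyde, the carbon-carbon step of the Henry reaction.

How high is the saddle point between these two ends? And when I write "the barrier" for this step, which number do I mean: which kind of energy, which standard state, which level, which medium?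

Start with the bare case. Energies are given in electronic energy at ωB97M-V/def2-TZVP//B3LYP-D3(BJ)/ma-def2-SVP (with p functions on hydrogen) in a conductor-like polarizable continuum model of dimethyl sulfoxide and a barrier is counted from the separated molecules, unless something else is named; the geometries were optimised in that medium too. For the plain electronic energy, the calculation gives a 4.5 kcal/mol barrier above the separated molecules, in electronic energy at ωB97M-V/def2-TZVP//B3LYP-D3(BJ)/ma-def2-SVP (with p functions on hydrogen) in a conductor-like polarizable continuum model of dimethyl sulfoxide.

Now walk through the kinds of energy, one at a time. With zero-point energy included, the step has a 6.2 kcal/mol barrier above the separated molecules, in electronic energy with zero-point energy at ωB97M-V/def2-TZVP//B3LYP-D3(BJ)/ma-def2-SVP (with p functions on hydrogen) in a conductor-like polarizable continuum model of dimethyl sulfoxide. Going on to enthalpy, the same saddle point stands at a 5.5 kcal/mol barrier above the separated molecules, in enthalpy at ωB97M-V/def2-TZVP//B3LYP-D3(BJ)/ma-def2-SVP (with p functions on hydrogen) in a conductor-like polarizable continuum model of dimethyl sulfoxide. The next kind is free energy, and in its harmonic form the step carries a 19.5 kcal/mol barrier above the separated molecules, in free energy (harmonic, 1 atm) at ωB97M-V/def2-TZVP//B3LYP-D3(BJ)/ma-def2-SVP (with p functions on hydrogen) in a conductor-like polarizable continuum model of dimethyl sulfoxide.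

The treatment of low modes after Grimme gives each vibration an entropy between that of a harmonic oscillator and that of a free rotor, the softer the vibration the closer to the rotor, while zero-point energy and enthalpy stay harmonic. With that treatment, the step has a 19.7 kcal/mol barrier above the separated molecules, in free energy (low modes after Grimme, 1 atm) at ωB97M-V/def2-TZVP//B3LYP-D3(BJ)/ma-def2-SVP (with p functions on hydrogen) in a conductor-like polarizable continuum model of dimethyl sulfoxide.

The standard state is the remaining switch. Harmonic again, the saddle point comes out at a 17.6 kcal/mol barrier above the separated molecules, in free energy (harmonic, 1 M) at ωB97M-V/def2-TZVP//B3LYP-D3(BJ)/ma-def2-SVP (with p functions on hydrogen) in a conductor-like polarizable continuum model of dimethyl sulfoxide. With the Grimme treatment in that same standard state, the step has a 17.8 kcal/mol barrier above the separated molecules, in free energy (low modes after Grimme, 1 M) at ωB97M-V/def2-TZVP//B3LYP-D3(BJ)/ma-def2-SVP (with p functions on hydrogen) in a conductor-like polarizable continuum model of dimethyl sulfoxide.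

Next question: what do other functionals make of the same geometries? Level after level on the same structures (the saddle point and the minima on both sides, from B3LYP-D3(BJ)/ma-def2-SVP (with p functions on hydrogen)), the barrier in electronic energy above the separated molecules in a conductor-like polarizable continuum model of dimethyl sulfoxide reads 5.2 kcal/mol at B3LYP-D3(BJ)/ma-def2-SVP (with p functions on hydrogen), 5.3 kcal/mol at M06-2X/def2-TZVP, 2.6 kcal/mol at PBE0-D3(BJ)/def2-TZVP and 4.5 kcal/mol at ωB97M-V/def2-TZVP.

Last comes the medium, one continuum at a time. Take the first of the three: going from the gas phase to a conductor-like polarizable continuum model of dichloromethane at B3LYP-D3(BJ)/ma-def2-SVP (with p functions on hydrogen), both on the geometries optimised in a conductor-like polarizable continuum model of dimethyl sulfoxide, in electronic energy, raises the barrier, counted from the separated molecules, by 15.4 kcal/mol. Then the medium the geometries were optimised in: going from the gas phase to a conductor-like polarizable continuum model of dimethyl sulfoxide at B3LYP-D3(BJ)/ma-def2-SVP (with p functions on hydrogen), both on the geometries optimised in a conductor-like polarizable continuum model of dimethyl sulfoxide, in electronic energy, raises the barrier, counted from the separated molecules, by 17.5 kcal/mol. The third comparison runs the same way: going from the gas phase to a conductor-like polarizable continuum model of water at B3LYP-D3(BJ)/ma-def2-SVP (with p functions on hydrogen), both on the geometries optimised in a conductor-like polarizable continuum model of dimethyl sulfoxide, in electronic energy, raises the barrier, counted from the separated molecules, by 17.7 kcal/mol.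

Where does the step lead? The step has a reaction energy that comes to 8.8 kcal/mol between the minima at the two ends of the path, in electronic energy at B3LYP-D3(BJ)/ma-def2-SVP (with p functions on hydrogen) in a conductor-like polarizable continuum model of dimethyl sulfoxide. The path has a reaction energy that comes to 5.4 kcal/mol between the minima at the two ends of the path, in electronic energy at ωB97M-V/def2-TZVP//B3LYP-D3(BJ)/ma-def2-SVP (with p functions on hydrogen) in a conductor-like polarizable continuum model of dimethyl sulfoxide.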